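Frontier orbitals are where I start with a pair of molecules like this, and that means saying who is who: partner A is `O=[C:5]=[C:4](Cl)Cl`, which bears C4 and C5, and partner B is `CC[C:1]#[C:6]C(=O)N(C)C`, which bears C1 and C6. The calculation places the HOMO of partner A at -6.5 eV at B3LYP-D3(BJ)/def2-SVP and the LUMO of partner A at -2.6 eV at B3LYP-D3(BJ)/def2-SVP. On the other side it has the HOMO of partner B at -6.6 eV at B3LYP-D3(BJ)/def2-SVP and the LUMO of partner B at -0.6 eV at B3LYP-D3(BJ)/def2-SVP. Set the filled orbital of each molecule against the empty orbital of the other, and the gap from the HOMO of partner B to the LUMO of partner A at B3LYP-D3(BJ)/def2-SVP, 4.0 eV, is smaller than the gap from the HOMO of partner A to the LUMO of partner B at B3LYP-D3(BJ)/def2-SVP, 5.9 eV.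

Now the drawing. The reaction is `O=[C:5]=[C:4](Cl)Cl.CC[C:1]#[C:6]C(=O)N(C)C>>CC[C:1]1=[C:6](C(=O)N(C)C)[C:5](=O)[C:4]1(Cl)Cl`. As drawn, from left to right, this step is a [2+2] cycloaddition of a ketene with an alkyne to a cyclobutenone.

Read the atoms one by one. C5 carries the oxygen and C4 carries the two chlorines. On the triple bond, C1 bears an ethyl group and C6 bears the dimethylamide group. Two bonds form: C4-C1 and C5-C6. C4-C5 drops to a single bond, and C6-C1, drawn triple on the left, is drawn double on the right. The product holds a ring of four carbons, with the oxygen still on one of them.

The drawing leaves several things open. Do the two new bonds grow at the same pace? Which one has come further at the saddle point? Where on the path does that point lie? Which partner gives electrons? What does it cost to bend each molecule into shape?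

Start with the geometry. The optimised saddle point has lengths of 2.79 Å for C4-C1 and 1.80 Å for C5-C6 at the transition state. For comparison, the ring at the end of the path has C4-C1 measuring 1.52 Å at the product end of the path and C5-C6 measuring 1.50 Å.

Next, how far has each bond changed? The charges are IAO charges and the bond orders are of Wiberg's kind, in the IAO basis, at B3LYP-D3(BJ)/def2-SVP. Here the bond order of C4-C1 at the transition state, 0.09, is smaller than that of C5-C6, 0.48, and C5-C6 is further along than C4-C1 at the transition state. In numbers, C4-C1 has covered 9% of the way to its product bond order at the transition state, while C5-C6 has covered 47% of the way to its product bond order. The multiple bonds of the starting molecules stand at a bond order of 1.45 for C4-C5 and a bond order of 2.26 for C6-C1. Where does this put the saddle point on the path? The two forming bonds have made 28% of their change in bond order on average, and the transition state is early.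

The motion across the saddle tells the same kind of thing. There is a single imaginary frequency of 202i cm-1, and C5-C6 makes up 95% of the stretching of the two forming bonds in the imaginary mode.

As for the electrons, partner B has given up 0.31 e of charge at the transition state, and partner A has taken up 0.31 e of charge at the transition state.

Now the energies: unless something else is named, barriers are counted from the separated molecules and given in electronic energy, in the gas phase, at ωB97M-V/def2-TZVP//B3LYP-D3(BJ)/def2-SVP. For this step the calculation gives a barrier that comes to 12.8 kcal/mol above the separated molecules, in electronic energy at ωB97M-V/def2-TZVP//B3LYP-D3(BJ)/def2-SVP in the gas phase.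

What does the bending cost each partner, and what comes back from their contact? At the geometry level, the 25.3 kcal/mol of electronic energy to distort partner A, the 5.3 kcal/mol of electronic energy to distort partner B and the electronic interaction energy of -23.9 kcal/mol between them add up to the barrier of 6.7 kcal/mol in electronic energy above the separated molecules at B3LYP-D3(BJ)/def2-SVP in the gas phase.

Where does the step end? The path closes with a -58.9 kcal/mol reaction energy between the separate, relaxed molecules of the two sides, in electronic energy at ωB97M-V/def2-TZVP//B3LYP-D3(BJ)/def2-SVP in the gas phase.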